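Let us put the reaction on the board and take our time with it: `C[N:4](O)[CH2:9][C:3](C)(C)[C:8](=O)O>>C[C:3](C)=[CH2:9].C[N:4](O)[C:8](=O)O`.

The forecaster thought of a concerted four-centre fragmentation and migration. We should read the drawing with that thought in mind. On the left, N4 bears a methyl and a hydroxyl group and is joined to the methylene carbon C9. C9 is joined to C3, and C3 bears two methyl groups and the carboxyl carbon C8. On the right, C3-C9 has become a double bond and N4 stands on C8.

The forecaster reasoned that such a rearrangement would be unfavourable in a closed neutral molecule because the overlap in the small ring should be poor and C3-C8 should be strong. The forecaster thought that the two methyl groups on C3 would help a little by stabilising the developing double bond. The forecaster argued that the carbonyl on C8 would offer an electrophilic site to the nitrogen lone pair. The forecaster assumed that the hydroxyl on nitrogen would weaken that lone pair slightly as a donor. The forecaster judged that these aids would still leave a forbidden-type fragmentation, and that the barrier should stay that of such a step.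

For the saddle point, the forecaster expected the strong C3-C8 bond to be clearly stretched. The forecaster reasoned that N4-C8 would still be long because nitrogen should add to a carbonyl carbon at a distance. The forecaster concluded that the transition state would be central.

Now we turn to the calculation, and from here on barriers are counted from the minimum at the reactant end of the path; unless something else is named they are given in electronic energy, in the gas phase, at ωB97M-V/def2-TZVP//B3LYP-D3(BJ)/def2-SVP. The energy balance of the whole step is an 11.4 kcal/mol reaction energy in electronic energy between the minima at the two ends of the path at ωB97M-V/def2-TZVP//B3LYP-D3(BJ)/def2-SVP in the gas phase. The climb to the saddle point comes out as a barrier of 67.5 kcal/mol in electronic energy above the minimum at the reactant end of the path at ωB97M-V/def2-TZVP//B3LYP-D3(BJ)/def2-SVP in the gas phase. The blind forecast of 57.0 kcal/mol for the barrier in electronic energy above the minimum at the reactant end of the path at ωB97M-V/def2-TZVP//B3LYP-D3(BJ)/def2-SVP in the gas phase lies 10.5 kcal/mol under the calculated value.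

Let us draw the geometry next. The carbon-carbon bond to the carboxyl group goes from C3-C8 at 1.53 Å at the reactant end of the path to C3-C8 at 2.02 Å at the transition state. The forecast of 2.18 Å for C3-C8 is 0.16 Å longer than the calculated value.

On the other side of the ring, the optimised structure has N4-C8 at 1.54 Å. The forecast of 1.88 Å for N4-C8 is 0.34 Å longer than the calculated value. The path ends with N4-C8 at 1.35 Å at the product end of the path. The breaking bond to the methylene carbon goes from C9-N4 at 1.45 Å at the reactant end of the path to C9-N4 at 2.01 Å at the transition state.

We can also ask how the atoms move as they cross the saddle point, which has a single imaginary frequency of 663i cm-1. Of the stretching of the three forming and breaking bonds in the imaginary mode, C3-C8 makes up 66%, and of the stretching of the three forming and breaking bonds in the imaginary mode, C9-N4 makes up 29%. For the forming bond, of the stretching of the three forming and breaking bonds in the imaginary mode, N4-C8 makes up 5%.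

How far have the bonds come? We need one more convention on the board: charges are IAO charges and bond orders are Wiberg bond orders in the IAO basis, at B3LYP-D3(BJ)/def2-SVP. In the computed saddle point we write down an N4-C8 bond order of 0.81 at the transition state, a C3-C8 bond order of 0.40 and a C9-N4 bond order of 0.40. The link between the methylene carbon and its neighbour carries a C3-C9 bond order of 1.31.

Bond by bond, N4-C8 has covered 67% of the way to its product bond order, C3-C8 has covered 57% of the way to its product bond order, and C9-N4 has covered 60% of the way to its product bond order. Over the three, the three forming and breaking bonds have made 61% of their change in bond order on average.

Where on the path does that put the saddle point? The blind forecast that the transition state would be central does not hold: the saddle point is late.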